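Let us look at the bonds that have to change in `[CH2:3]=[N+:5]=[N-:9].CC(C)(C)[C:8](C1CC1)=[S:7]>>CC(C)(C)[C@@:8]1(C2CC2)[N:9]=[N:5][CH2:3][S:7]1`. Two bonds form, C3-S7 and N9-C8. C3-N5 drops to a single bond, and S7-C8 drops to a single bond. C8 carries the tert-butyl group and the cyclopropyl group, and the closed ring holds five atoms: C3, N5, N9, C8 and S7.

As drawn, from left to right, this step is a 1,3-dipolar cycloaddition of a diazo compound to a thiocarbonyl group.

Now, what do we mean when we say "the barrier" of this step? How high does the saddle point stand, what happens to that height as we go from one kind of energy to the next, and from which starting point do we count it? We need a convention before we can talk: energies are given in electronic energy at ωB97M-V/def2-TZVP//B3LYP-D3(BJ)/def2-SVP in the gas phase and a barrier is counted from the separated molecules, unless something else is named.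

Bare electronic energy is where we begin, and the calculation places the saddle point at a barrier of 7.7 kcal/mol above the separated molecules, in electronic energy at ωB97M-V/def2-TZVP//B3LYP-D3(BJ)/def2-SVP in the gas phase.

Zero-point energy is the vibrational energy that a molecule keeps even at the bottom of its potential well. With that term included, we have a barrier of 9.4 kcal/mol above the separated molecules, in electronic energy with zero-point energy at ωB97M-V/def2-TZVP//B3LYP-D3(BJ)/def2-SVP in the gas phase.

For enthalpy we write down a barrier of 8.5 kcal/mol above the separated molecules, in enthalpy at ωB97M-V/def2-TZVP//B3LYP-D3(BJ)/def2-SVP in the gas phase.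

We turn to free energy, where the harmonic treatment gives a barrier of 21.7 kcal/mol above the separated molecules, in free energy (harmonic, 1 atm) at ωB97M-V/def2-TZVP//B3LYP-D3(BJ)/def2-SVP in the gas phase. Treating the low modes after Grimme, we arrive at a barrier of 21.7 kcal/mol above the separated molecules, in free energy (low modes after Grimme, 1 atm) at ωB97M-V/def2-TZVP//B3LYP-D3(BJ)/def2-SVP in the gas phase.

Then we change the standard state, and the harmonic treatment comes to a barrier of 19.8 kcal/mol above the separated molecules, in free energy (harmonic, 1 M) at ωB97M-V/def2-TZVP//B3LYP-D3(BJ)/def2-SVP in the gas phase. The low modes after Grimme, at that standard state, come to a barrier of 19.8 kcal/mol above the separated molecules, in free energy (low modes after Grimme, 1 M) at ωB97M-V/def2-TZVP//B3LYP-D3(BJ)/def2-SVP in the gas phase.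

Now the starting point of the count. The two partners form a complex at the reactant end of the path, and that minimum is a starting point of its own. From there, the calculation puts the saddle point at a barrier of 11.6 kcal/mol above the complex of the two partners, in electronic energy at ωB97M-V/def2-TZVP//B3LYP-D3(BJ)/def2-SVP in the gas phase. The free-energy count from that complex stands at a barrier of 16.6 kcal/mol above the complex of the two partners, in free energy (harmonic, 1 M) at ωB97M-V/def2-TZVP//B3LYP-D3(BJ)/def2-SVP in the gas phase.

How far apart do the two zeros lie at the level of the geometry? Counted from the complex of the two partners the barrier in electronic energy at B3LYP-D3(BJ)/def2-SVP in the gas phase is 5.7 kcal/mol higher than counted from the separated molecules. The depth of the complex is no sharp number here: in a double-zeta basis close partners borrow each other's basis functions, and that lowers both the complex and the transition state by a few kcal/mol against the separated molecules.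

Where does the step lead? The path has a -29.3 kcal/mol reaction energy between the minima at the two ends of the path, in electronic energy at ωB97M-V/def2-TZVP//B3LYP-D3(BJ)/def2-SVP in the gas phase. The geometry's own level has a -22.3 kcal/mol reaction energy between the minima at the two ends of the path, in electronic energy at B3LYP-D3(BJ)/def2-SVP in the gas phase.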